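Both reactants, `COCc1ccc(-[c:9]2[n:3][s:7][c:8](=O)[o:6]2)o1` and `O=[c:8]1[o:6][c:9](-c2ccc(-c3cc(F)cc(F)c3)o2)[n:3][s:7]1`, contain the same five-membered ring of C9, N3, S7, C8 and O6, with a carbonyl oxygen on C8. In both, C9 bears a furan ring, so the group next to the reacting atoms is the same. The one change sits on the furan carbon across the ring oxygen from the carbon that bears C9: one molecule has a methoxymethyl group there, the other a 3,5-difluorophenyl group. Neither group stands on an atom that loses a bond. The step for the methoxymethyl member is drawn as `COCc1ccc(-[c:9]2[n:3][s:7][c:8](=O)[o:6]2)o1>>COCc1ccc([C:9]#[N+:3][S-:7])o1.O=[C:8]=[O:6]`. C9-O6 breaks and S7-C8 breaks, carbon dioxide leaves, and C9, N3 and S7 stay on the furan as an open chain.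

From these structures the forecaster reasoned that the difluorophenyl ring would extend the conjugation through the furan to C9. It expected cationic character to develop next to the furan in the transition state, and it thought the extended system would delocalize that charge. The forecaster judged that this conjugation would outweigh the inductive withdrawal of the two fluorines. The methoxymethyl group was thought to leave the barrier close to that of an unsubstituted furan. The forecaster concluded that the two barriers would be about the same, with the 3,5-difluorophenyl member slightly lower.

Barriers are counted from the reactant at its lowest located minimum; unless something else is named they are given in electronic energy, in the gas phase, at ωB97M-V/def2-TZVP//B3LYP-D3(BJ)/def2-SVP. The blind forecast that the two barriers would come out about the same does not hold: the barrier in electronic energy above the reactant at its lowest located minimum at ωB97M-V/def2-TZVP//B3LYP-D3(BJ)/def2-SVP in the gas phase for the 3,5-difluorophenyl member, 43.9 kcal/mol, is higher than that for the methoxymethyl member, 42.6 kcal/mol. On the size of the gap, the blind forecast of 0.5 kcal/mol for the gap between the two barriers in electronic energy above the reactant at its lowest located minimum at ωB97M-V/def2-TZVP//B3LYP-D3(BJ)/def2-SVP in the gas phase came out 0.8 kcal/mol too small. In the calculation, the barrier in electronic energy above the reactant at its lowest located minimum at ωB97M-V/def2-TZVP//B3LYP-D3(BJ)/def2-SVP in the gas phase of the methoxymethyl member lies 1.3 kcal/mol below that of the 3,5-difluorophenyl member.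

The transition states come next. The changed group stands on the furan joined to C9. The bond to ask about next is C9-O6. Bond orders are Wiberg bond orders in the IAO basis, at B3LYP-D3(BJ)/def2-SVP. The methoxymethyl member shows C9-O6 at 2.03 Å and S7-C8 at 2.18 Å at the transition state of the methoxymethyl member. The 3,5-difluorophenyl member shows C9-O6 at 2.02 Å and S7-C8 at 2.23 Å at the transition state of the 3,5-difluorophenyl member. The two members are about the same in the C9-O6 distance, the share of its change in bond order that C9-O6 has made and the share of its change in bond order that S7-C8 has made, all at the transition state. The other breaking bond is S7-C8, and here S7-C8 at the transition state of the methoxymethyl member, 2.18 Å, is shorter than that bond at the transition state of the 3,5-difluorophenyl member, 2.23 Å. Within each member the two breaking bonds can be set against each other. C9-O6 is further along than S7-C8 at the transition state of the methoxymethyl member, and at the transition state of the 3,5-difluorophenyl member, S7-C8 is less advanced than C9-O6. As for the place of the saddle point on the path, the transition state is late in both members.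

The step ends with the two product molecules apart, and the reaction energy in electronic energy between the separate, relaxed molecules of the two sides at ωB97M-V/def2-TZVP//B3LYP-D3(BJ)/def2-SVP in the gas phase for the 3,5-difluorophenyl member, 22.2 kcal/mol, and that for the methoxymethyl member, 21.7 kcal/mol, are about the same. The energies at the level of the optimised geometries give one further comparison: the barrier in electronic energy above the reactant at its lowest located minimum at B3LYP-D3(BJ)/def2-SVP in the gas phase for the 3,5-difluorophenyl member, 35.4 kcal/mol, and that for the methoxymethyl member, 34.9 kcal/mol, are about the same.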